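What the forecaster could see: the structures, the bonds that change, the level, the medium and the questions put to it. What it could not see: any number from the calculation. These notes start from the same place, with the drawing.

The reaction as drawn: `C[N+:7](=[CH2:9])[N-:2]C(=O)C(F)(F)F.CCC[CH:1]=[CH2:8]>>CCC[C@@H:1]1[CH2:9][N:7](C)[N:2](C(=O)C(F)(F)F)[CH2:8]1`.

The step drawn here, read from left to right, is a 1,3-dipolar cycloaddition of an azomethine imine to an alkene.

Partner A is `[CH2:9]=[N+:7](C)[N-:2]C(=O)C(F)(F)F`, which bears N2, N7 and C9, and partner B is `[CH2:8]=[CH:1]CCC`, which bears C1 and C8.

Reading the drawing atom by atom: in partner A, N7 carries the formal plus charge, a methyl group and the methylene end C9. N2 carries the formal minus charge and the trifluoroacetyl group, and it is bonded to N7. In partner B, C8 is the terminal methylene of the double bond and C1 carries the propyl chain. C9-C1 forms and N2-C8 forms in this step. C9-N7 drops to a single bond, and C1-C8 drops to a single bond. The product is `CCC[C@@H]1CN(C)N(C(=O)C(F)(F)F)C1`, a five-membered ring with two neighbouring nitrogens. The path studied here is the endo one.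

Now the forecaster's reasoning. It reasoned that the trifluoroacetyl group would pull down the frontier orbitals of the dipole. The forecaster thought this would leave N2 less nucleophilic and make C9 a better electrophile. It pictured the alkene as only weakly donating. The forecaster expected the occupied orbital of the alkene to donate into the empty orbital of the dipole. That should leave the carbon-carbon bond to C9 as the more developed one and the nitrogen-carbon bond as the longer one. For the barrier, the forecaster thought the acyl group would raise reactivity. It assumed the alkene would offer little help, and it judged the barrier from these two points. The forecaster pictured both new bonds still long and the ring unlike its final shape, and it concluded that the transition state would be early.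

Now the calculation, starting with the overall course of the step. The path has a single stage.

What does the saddle point look like? The optimised structure has C9-C1 at 2.19 Å at the transition state. The forecast of 2.22 Å for C9-C1 is 0.03 Å longer than the calculated value and counts as a hit.

On the nitrogen side, the same structure has N2-C8 at 2.29 Å. The forecast of 2.42 Å for N2-C8 is 0.13 Å longer than the calculated value and counts as a hit.

For scale, the path closes with C9-C1 at 1.54 Å at the product end of the path and N2-C8 at 1.48 Å.

Bond orders next. The charges are IAO charges and the bond orders are of Wiberg's kind, in the IAO basis, at B3LYP-D3(BJ)/def2-SVP. The pair of new bonds shows a C9-C1 bond order of 0.36 at the transition state and an N2-C8 bond order of 0.27. The bonds drawn double in the reactants carry a C9-N7 bond order of 1.40 and a C1-C8 bond order of 1.56. C9-C1 stands at 36% of its change in bond order, and N2-C8 stands at 26% of its change in bond order. On average the two forming bonds stand at 31% of their change in bond order. As for the position along the path, the blind forecast that the transition state would be early holds: the transition state is early.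

Energies now, and the convention for them: unless something else is named, barriers are counted from the separated molecules and given in electronic energy, in the gas phase, at ωB97M-V/def2-TZVP//B3LYP-D3(BJ)/def2-SVP.

The orbitals of the separate partners come into this part of the notes too. Partner A has the HOMO of partner A at -6.8 eV at B3LYP-D3(BJ)/def2-SVP and the LUMO of partner A at -2.4 eV at B3LYP-D3(BJ)/def2-SVP. Partner B has the HOMO of partner B at -7.0 eV at B3LYP-D3(BJ)/def2-SVP and the LUMO of partner B at 0.3 eV at B3LYP-D3(BJ)/def2-SVP. Across the pair, the gap from the HOMO of partner A to the LUMO of partner B at B3LYP-D3(BJ)/def2-SVP, 7.1 eV, is larger than the gap from the HOMO of partner B to the LUMO of partner A at B3LYP-D3(BJ)/def2-SVP, 4.6 eV. Partner B has given up 0.06 e of charge at the transition state, and partner A has taken up 0.06 e of charge at the transition state.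

Then the cost of bending each partner into its saddle-point shape. The electronic distortion energy of partner A at B3LYP-D3(BJ)/def2-SVP in the gas phase, 15.5 kcal/mol, is larger than that of partner B, 6.6 kcal/mol. The 15.5 kcal/mol of electronic energy to distort partner A, the 6.6 kcal/mol of electronic energy to distort partner B and the electronic interaction energy of -16.2 kcal/mol between them add up to the barrier of 5.9 kcal/mol in electronic energy above the separated molecules at B3LYP-D3(BJ)/def2-SVP in the gas phase.

For the step from end to end, the calculation arrives at a reaction energy of -47.1 kcal/mol at ωB97M-V/def2-TZVP//B3LYP-D3(BJ)/def2-SVP in the gas phase, in electronic energy, between the separate, relaxed molecules of the two sides.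

Finally the climb itself, where the computed answer is a 12.4 kcal/mol barrier at ωB97M-V/def2-TZVP//B3LYP-D3(BJ)/def2-SVP in the gas phase, in electronic energy, above the separated molecules. The blind forecast of 16.0 kcal/mol for the barrier in electronic energy above the separated molecules at ωB97M-V/def2-TZVP//B3LYP-D3(BJ)/def2-SVP in the gas phase lies 3.6 kcal/mol over the calculated value.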